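Notes on this step, groups as drawn: in `C=[C:1]1[C:2](=O)[NH:7][C:3]1(C)C>>C=[C:1]=[C:3](C)C.O=[C:2]=[NH:7]`, C3 carries two methyl groups, C1 carries an exocyclic methylene, C2 carries a carbonyl oxygen, and N7 carries one hydrogen. By its class are meant the steps of two public data sets, computed anew, that share its pattern of bonds formed, broken and changed in order between the same elements.

The reactant, `C=[C:1]1[C:2](=O)[NH:7][C:3]1(C)C`, is a four-membered lactam, and its ring runs C1, C2, N7, C3 and back to C1. C2 and N7 make up the amide link of that ring. C3 is a quaternary carbon: its four neighbours are N7, C1 and the two methyl carbons. C1 has three neighbours, namely C2, C3 and the methylene carbon, and bears no hydrogen. C2 bears none either, which leaves N7 as the one ring atom with a hydrogen. Nothing in the drawing has a formal charge.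

Two ring bonds break, C2-C1 and C3-N7, and these two share no atom. The methylene double bond and the carbonyl bond stand as drawn on both sides of the arrow. What is new comes from the other two ring bonds. C3-C1 rises to a double bond, giving the allene `C=[C:1]=[C:3](C)C`, with C1 now double-bonded on both sides and both methyl groups on C3. N7-C2 rises to a double bond, giving isocyanic acid `[NH:7]=[C:2]=O`, with C2 double-bonded to oxygen and to N7, and the hydrogen on N7. One molecule becomes two in this single step. At the saddle point the reacting atoms form a ring of four atoms.

Geometries from B3LYP-D3(BJ)/def2-SVP; on them electronic energies in the gas phase, barriers from the minimum at the reactant end of the path. The barrier of this step: 52.9 kcal/mol at B3LYP/def2-SVP; 52.6 kcal/mol at B3LYP-D3(BJ)/def2-SVP; the move, -0.3 kcal/mol. Eight of ten of the 85 steps of its class computed alike show a move between -0.8 kcal/mol and +0.1 kcal/mol, with a median of -0.5 kcal/mol: this step lies inside that span. A small median move, -0.5 kcal/mol: what counts on a next step of this class computed alike is the allowance, 0.6 kcal/mol around the barrier at B3LYP/def2-SVP with the median added: it held in eight of ten or more of these steps. For this step the sum is 52.4 kcal/mol and the barrier at B3LYP-D3(BJ)/def2-SVP 52.6 kcal/mol: 0.2 kcal/mol apart, within the allowance; with nothing added the two barriers lie 0.3 kcal/mol apart; this step is one of the 85 steps counted.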